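`[F:8][C:6][F:2].CC(C)(c1cccc(F)c1)[C:4]#[CH:7]>>CC(C)(c1cccc(F)c1)[C:4]1=[CH:7][C:6]1([F:8])[F:2]`

`[F:8][C:6][F:2].CC(C)(OC(F)(F)F)[C:4]#[CH:7]>>CC(C)(OC(F)(F)F)[C:4]1=[CH:7][C:6]1([F:8])[F:2]`

One class holds both reactions shown: taken from left to right as drawn, either one is an addition of a singlet carbene to an alkyne (a cyclopropene forms).

Same in both members: the carbene, with C6 bonded to F2 and F8, and the alkyne end, with hydrogen on C7 and a carbon bearing two methyl groups on C4. Left-hand side, for each member: two separate molecules, the carbene and the terminal alkyne, whose triple bond joins C4 and C7. Right-hand side: one molecule, and it holds a three-membered ring. The ring atoms are C4, C6 and C7.

Bonds to keep straight, the same for both members. New on the right: C6-C7 and C6-C4, so C6 now links the two alkyne carbons. Gone: one of the three bonds between C7 and C4, and C7-C4 is a double bond in the ring. Nothing else is gone.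

The one changed group hangs on the carbon with the two methyl groups. In the 3-fluorophenyl member, that carbon is bonded to a benzene ring with fluorine meta to the point of attachment. In the trifluoromethoxy member, it is bonded to an oxygen, and the oxygen to a carbon bearing three fluorines. Position of the group, on both sides of both reactions: off the reacting atoms but on one of their neighbours, with the methyl-bearing carbon standing between it and C4.

Only the kind of energy changes; level and medium stay B3LYP-D3(BJ)/def2-SVP and the gas phase; structures are not part of the comparison: reactants and products are those of B3LYP-D3(BJ)/def2-SVP, and so are the harmonic frequencies; which member has the lower, that is the more negative, reaction energy is said only for differences above 1.0 kcal/mol; right-hand side less left-hand side, taken between the separate, relaxed molecules of the two sides: that is either member's reaction energy; each free energy is that of ideal gases at 1 atm and 298.15 K; where two molecules become one, the free motion of two is traded for vibration in one, and the entropy so lost puts the reaction energy in free energy above the electronic one.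

For the reaction energy in electronic energy the calculation returns -57.8 kcal/mol for the 3-fluorophenyl member and -58.8 kcal/mol for the trifluoromethoxy member; neither is named as the lower, since 1.0 kcal/mol is too close to call.

The 3-fluorophenyl member has a reaction energy of -42.0 kcal/mol in free energy, the trifluoromethoxy member one of -43.3 kcal/mol, so that the trifluoromethoxy member lies 1.3 kcal/mol lower.

Run the trifluoromethoxy member's reaction forwards and the 3-fluorophenyl member's backwards, on paper: the energy of that exchange is the trifluoromethoxy member's reaction energy less the 3-fluorophenyl member's.

The 3-fluorophenyl member's reaction energy shifts by +15.8 kcal/mol between electronic energy and free energy; the trifluoromethoxy member's shifts by +15.5 kcal/mol; with its sign, the difference is -1.0 kcal/mol before and -1.3 kcal/mol after the change, 0.3 kcal/mol apart.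

Within the class (249 counted pairs from 147 reactions), by size, reaction energies shift by 15.8 kcal/mol in the median and differences change by 0.4 kcal/mol; eight in ten differences change by no more than 0.8 kcal/mol; of 101 pairs with a lower member in electronic energy, that member is still the lower in free energy in 63, the other one in none, and the call is too close in 38; this pair was itself counted for the class.

For one more pair from the class, the difference in electronic energy serves as the estimate in free energy, to within 0.8 kcal/mol eight times out of ten; of the 101 ranked pairs the ranking survives in 63; one reaction energy alone shifts by 15.8 kcal/mol in the median, at least double the 0.4 kcal/mol of a difference; the 0.8 kcal/mol reflects how the differences scatter, not how accurate the harmonic treatment is.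

The rule, applied to this pair, misses by 0.3 kcal/mol, within the 0.8 kcal/mol allowed; in electronic energy no lower member can be named, while in free energy the trifluoromethoxy member lies lower.

How often such an estimate holds was counted on some computed cases of the class; for further cases it may hold less often.

B3LYP-D3(BJ)/def2-SVP puts the electronic reaction energies too low: on the same geometries ωB97M-V/def2-TZVP gives -51.0 kcal/mol for the 3-fluorophenyl member and -52.0 kcal/mol for the trifluoromethoxy member.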